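What could the forecaster see? It saw the structures and the bonds that change, and it saw no number of the calculation. The step in front of it was this: `CC(=O)[C:7]#[N+:6][N-:1]C.COC[C:9](C)=[CH2:5]>>COC[C@@:9]1(C)[C:7](C(C)=O)=[N:6][N:1](C)[CH2:5]1`. The step drawn here, read from left to right, is a 1,3-dipolar cycloaddition of a nitrile imine to an alkene. Partner A is `C[N-:1][N+:6]#[C:7]C(C)=O`, which bears N1, N6 and C7, and partner B is `[CH2:5]=[C:9](C)COC`, which bears C5 and C9.

The drawing alone tells a good deal. Partner A carries an acetyl group on C7 and a methyl group on N1. Partner B carries a methyl group and a methoxymethyl group on C9, and C5 is a methylene end. The new bonds C7-C9 and N1-C5 form, and a five-membered ring closes. C9-C5 drops to a single bond, and C7-N6 drops from a triple to a double bond. The drawing leaves the rest open. How long are the forming bonds at the saddle point, how far along the path does that point lie, and how high is it?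

The forecaster argued that the acetyl group would make C7 the more electrophilic end and that C5 would be the more nucleophilic end. From this it expected N1-C5 to be the shorter of the two distances at the transition state and C7-C9 to be the longer. The groups on C9 and the acetyl group on C7 should stretch C7-C9 further. The forecaster reasoned that a bimolecular step would pay an entropic penalty on top of its electronic barrier. The substitution on C9 should raise that electronic barrier somewhat. The forecaster judged that the saddle point should lie early because both forming bonds should still be long and the step should release much energy.

Is there one saddle point joining the two sides? The optimised structure has a single imaginary frequency of 328i cm-1. Along the path the bonds change in one stage.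

What is the distance C7-C9 at that point? The computed geometry has a C7-C9 distance of 2.35 Å at the transition state. The forecast of 2.45 Å for C7-C9 came out 0.10 Å too long, which counts as a hit.

And N1-C5? The same geometry has an N1-C5 distance of 2.43 Å. For this bond, the forecast of 2.15 Å for N1-C5 came out 0.28 Å too short. The guess that N1-C5 would be shorter than C7-C9 at the transition state did not hold. The closed ring has a C7-C9 distance of 1.53 Å at the product end of the path and an N1-C5 distance of 1.47 Å.

Distances alone leave open how much bonding exists at the saddle point. The bond orders are of Wiberg's kind, in the IAO basis and the charges are IAO charges, at B3LYP-D3(BJ)/def2-SVP. The calculation places there C7-C9 with a bond order of 0.22 at the transition state and N1-C5 with a bond order of 0.20. Among the bonds already present, the same structure has C7-N6 with a bond order of 1.98, C9-C5 with a bond order of 1.67 and N1-N6 with a bond order of 1.51. How far along does that put the new bonds? C7-C9 stands at 23% of its change in bond order, and N1-C5 stands at 20% of its change in bond order. The two forming bonds have made 22% of their change in bond order on average. The blind forecast that the transition state would be early holds: the saddle point is early.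

That leaves the energies, and their terms have to be fixed before any height means anything. Unless something else is named, an energy here is a free energy (harmonic, 1 atm) at ωB97M-V/def2-TZVP on geometries from B3LYP-D3(BJ)/def2-SVP in the gas phase and a barrier is counted from the separated molecules.

What lies at the far end of the path? The two sides differ by a reaction energy that comes to -53.6 kcal/mol between the separate, relaxed molecules of the two sides, in free energy (harmonic, 1 atm) at ωB97M-V/def2-TZVP//B3LYP-D3(BJ)/def2-SVP in the gas phase.

What does it cost to bend both partners into their saddle-point shapes, and what do they get back? The 13.7 kcal/mol of electronic energy to distort partner A, the 5.0 kcal/mol of electronic energy to distort partner B and the electronic interaction energy of -16.3 kcal/mol between them add up to the barrier of 2.4 kcal/mol in electronic energy above the separated molecules at B3LYP-D3(BJ)/def2-SVP in the gas phase.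

Does a surrounding medium alter that electronic height? The barrier, counted from the separated molecules, rises by 1.7 kcal/mol on the way from the gas phase into a conductor-like polarizable continuum model of toluene, at B3LYP-D3(BJ)/def2-SVP, in electronic energy. The barrier, counted from the separated molecules, rises by 3.1 kcal/mol on the way from the gas phase into a conductor-like polarizable continuum model of acetonitrile, at B3LYP-D3(BJ)/def2-SVP, in electronic energy.

What remains is the height in free energy, and how much it depends on the method. The barrier in free energy (harmonic, 1 atm) above the separated molecules in the gas phase, always with the saddle point and the minima on both sides as optimised at B3LYP-D3(BJ)/def2-SVP, comes to 16.7 kcal/mol at B3LYP-D3(BJ)/def2-SVP, 22.3 kcal/mol at ωB97X-D/6-311+G(d,p), 20.3 kcal/mol at ωB97X-D/def2-SVP, 24.5 kcal/mol at ωB97X-D/def2-TZVP and 22.5 kcal/mol at ωB97M-V/def2-TZVP. The blind forecast of 24.0 kcal/mol for the barrier in free energy (harmonic, 1 atm) above the separated molecules at ωB97M-V/def2-TZVP//B3LYP-D3(BJ)/def2-SVP in the gas phase came out 1.5 kcal/mol too high, which counts as a hit.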